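`CC[C:8]1=[CH:6][S:9][C:7](C)(C)[CH:4]=[CH:2]1>>CC/[C:8]([CH:6]=[S:9])=[CH:2]/[CH:4]=[C:7](C)C`

`CC(=O)[C:8]1=[CH:6][S:9][C:7](C)(C)[CH:4]=[CH:2]1>>CC(=O)/[C:8]([CH:6]=[S:9])=[CH:2]/[CH:4]=[C:7](C)C`

Each of the two reactions drawn here, read from left to right, is a six-electron ring opening of a 2H-thiopyran, in which the bond from sulfur to the saturated ring carbon breaks, to an open-chain thiocarbonyl compound with a cis middle double bond.

The ethyl member and the acetyl member share the same six-membered ring, with one sulfur atom and five carbons. In both molecules S9 sits between C6 and C7, C7 carries two methyl groups, and the ring has its double bonds between C8 and C6 and between C4 and C2. In both reactions S9-C7 breaks and the ring opens at that point. No new bond forms between atoms that were apart. The drawn double bonds change places along the chain: S9-C6 rises to a double bond, C8-C6 drops to a single bond, C2-C8 rises to a double bond, C4-C2 drops to a single bond, and C7-C4 rises to a double bond. The one group that is changed stands on C8: an ethyl group in the ethyl member, an acetyl group in the acetyl member. C8 is neither end of S9-C7. It is joined to C6, which is joined to S9, and on its other side to C2. C8 keeps its three neighbours. Each product is an open chain with a thiocarbonyl end made of C6 and S9, attached to C8. At the other end of the chain, C7 keeps its two methyl groups.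

Both levels use one set of geometries, optimised at B3LYP-D3(BJ)/def2-SVP; the two barriers have the same kind of zero: the reactant at its lowest located minimum; no lower barrier is named where the two lie within 1.0 kcal/mol; all barriers here are electronic energies in the gas phase.

The ethyl member comes to a barrier of 31.4 kcal/mol at M06-2X/def2-TZVP, the acetyl member to one of 30.6 kcal/mol; with 0.8 kcal/mol between the two, the barriers are too close to call.

The barriers at ωB97M-V/def2-TZVP are 32.9 kcal/mol for the ethyl member and 31.5 kcal/mol for the acetyl member; the gap is 1.4 kcal/mol, and the lower barrier is the acetyl member's.

From M06-2X/def2-TZVP to ωB97M-V/def2-TZVP the ethyl member's barrier moves by +1.5 kcal/mol and the acetyl member's by +0.9 kcal/mol; the acetyl member's barrier less the ethyl member's makes a gap of -0.8 kcal/mol before the change and of -1.4 kcal/mol after, a move of 0.6 kcal/mol.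

Across 263 counted pairs of 242 reactions in this class, the sizes of the moves have these medians: 1.2 kcal/mol for a barrier, 0.2 kcal/mol for a gap; for eight of ten gaps the move is 0.4 kcal/mol or less; where the gap is called at M06-2X/def2-TZVP, in 154 pairs, the order holds at ωB97M-V/def2-TZVP in 148, turns in none and is too close to call in 6; this pair is one of those counted.

Where a further pair of the class comes in, the gap at M06-2X/def2-TZVP carries over to ωB97M-V/def2-TZVP as it is, within 0.4 kcal/mol in eight cases of ten; a barrier by itself moves by 1.2 kcal/mol in the median, at least twice as far as a gap (0.2 kcal/mol); none of these numbers says how accurate either level is.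

Worked on this pair: a move of 0.6 kcal/mol, beyond the allowance of 0.4 kcal/mol; the order of the two is too close to call at M06-2X/def2-TZVP and called at ωB97M-V/def2-TZVP, with the acetyl member the lower.

How often such an estimate holds was counted on some computed cases of the class; for further cases it may hold less often.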